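In the reaction `CO/[CH:4]=[CH:6]/[CH2:1][B:3](OC)OC.FC[CH:5]=[O:9]>>CO[C@H:4]([CH:6]=[CH2:1])[C@H:5](CF)[O:9][B:3](OC)OC`, a methoxy group sits on C4, and C4 is doubly bonded to C6. C6 carries the methylene carbon C1, which is bonded to the boron atom B3, and B3 bears two methoxy groups. On the other partner, a fluoromethyl group sits on the carbonyl carbon C5, which is doubly bonded to O9. As drawn, from left to right, this step is an allylboration of an aldehyde. As drawn, C4-C5 forms, B3-O9 forms and C1-B3 breaks. C4-C6 drops to a single bond, C6-C1 rises to a double bond, and O9-C5 drops to a single bond. At the transition state the reacting atoms form a ring of six atoms in a boat shape.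

The forecaster reasoned that the methoxy group on C4 would lower the barrier. It reasoned that the fluoromethyl group would make C5 more electrophilic and help the new carbon-carbon bond form. The forecaster argued that the two methoxy groups on boron would reduce its Lewis acidity and raise the barrier. The forecaster judged that a boat should suffer eclipsing along the forming C4-C5 bond and should sit above a chair. The forecaster concluded that trading a carbon-boron bond and a carbon-oxygen double bond for a carbon-carbon bond and a very strong boron-oxygen bond should be strongly exothermic.

Barriers are counted from the separated molecules; unless something else is named they are given in electronic energy, in the gas phase, at ωB97M-V/def2-TZVP//B3LYP-D3(BJ)/def2-SVP. The calculation gives a barrier in electronic energy above the separated molecules at ωB97M-V/def2-TZVP//B3LYP-D3(BJ)/def2-SVP in the gas phase that comes to 14.1 kcal/mol. As for the height of this saddle point, the blind forecast of 15.0 kcal/mol for the barrier in electronic energy above the separated molecules at ωB97M-V/def2-TZVP//B3LYP-D3(BJ)/def2-SVP in the gas phase came out 0.9 kcal/mol too high, which counts as a hit.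

The complex of the two partners offers a second starting point, and from it the climb is a barrier in electronic energy above the complex of the two partners at ωB97M-V/def2-TZVP//B3LYP-D3(BJ)/def2-SVP in the gas phase that comes to 20.7 kcal/mol. Counted from the complex of the two partners the barrier in electronic energy at B3LYP-D3(BJ)/def2-SVP in the gas phase is 11.6 kcal/mol higher than counted from the separated molecules. Keep basis-set superposition in mind: with a double-zeta basis, partners that sit close use each other's basis functions, so the complex and the saddle point both come out a few kcal/mol too low relative to the separated molecules. The next thing to vary is the level of theory.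

The barrier in electronic energy above the separated molecules in the gas phase, always with the saddle point and the minima on both sides as optimised at B3LYP-D3(BJ)/def2-SVP, comes to 4.6 kcal/mol at B3LYP-D3(BJ)/def2-SVP, 5.4 kcal/mol at B3LYP-D3(BJ)/6-31G(d), 11.9 kcal/mol at M06-2X/def2-TZVP, 16.9 kcal/mol at ωB97X-D/def2-TZVP and 14.1 kcal/mol at ωB97M-V/def2-TZVP. Going from B3LYP-D3(BJ)/def2-SVP to B3LYP-D3(BJ)/6-31G(d)//B3LYP-D3(BJ)/def2-SVP, in electronic energy in the gas phase, moves the barrier, counted from the separated molecules, by 0.8 kcal/mol, which counts as about the same. Going from B3LYP-D3(BJ)/def2-SVP to M06-2X/def2-TZVP//B3LYP-D3(BJ)/def2-SVP, in electronic energy in the gas phase, raises the barrier, counted from the separated molecules, by 7.3 kcal/mol. Going from B3LYP-D3(BJ)/def2-SVP to ωB97X-D/def2-TZVP//B3LYP-D3(BJ)/def2-SVP, in electronic energy in the gas phase, raises the barrier, counted from the separated molecules, by 12.3 kcal/mol.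

Two continuum treatments of each of two solvents come last. Going from the gas phase to a conductor-like polarizable continuum model of toluene at B3LYP-D3(BJ)/def2-SVP, in electronic energy, raises the barrier, counted from the separated molecules, by 1.3 kcal/mol, and going from the gas phase to the SMD (solvation model based on density) continuum model of toluene at B3LYP-D3(BJ)/def2-SVP, in electronic energy, raises the barrier, counted from the separated molecules, by 1.6 kcal/mol. Going from the gas phase to a conductor-like polarizable continuum model of acetonitrile at B3LYP-D3(BJ)/def2-SVP, in electronic energy, raises the barrier, counted from the separated molecules, by 2.2 kcal/mol, and going from the gas phase to the SMD (solvation model based on density) continuum model of acetonitrile at B3LYP-D3(BJ)/def2-SVP, in electronic energy, raises the barrier, counted from the separated molecules, by 2.2 kcal/mol.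

The step leads on to the product. The path has a reaction energy of -34.1 kcal/mol in electronic energy between the minima at the two ends of the path at ωB97M-V/def2-TZVP//B3LYP-D3(BJ)/def2-SVP in the gas phase. The path also has a reaction energy of -31.8 kcal/mol in electronic energy between the minima at the two ends of the path at B3LYP-D3(BJ)/def2-SVP in the gas phase. The step has a reaction energy of -45.1 kcal/mol in electronic energy between the separate, relaxed molecules of the two sides at ωB97M-V/def2-TZVP//B3LYP-D3(BJ)/def2-SVP in the gas phase. The blind forecast of -25.0 kcal/mol for the reaction energy in electronic energy between the separate, relaxed molecules of the two sides at ωB97M-V/def2-TZVP//B3LYP-D3(BJ)/def2-SVP in the gas phase came out 20.1 kcal/mol too high.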